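`N#CC[N:6]=[C:5]=[N:10]CC#N.C[C:1](=[O:2])[OH:9]`

Three bonds are made or broken in this step: N6-H9 and C5-O2 form, and O9-H9 breaks. The step as drawn is `N#CC[N:6]=[C:5]=[N:10]CC#N.C[C:1](=[O:2])[OH:9]>>C[C:1]([O:2]/[C:5]([NH:6]CC#N)=[N:10]\CC#N)=[O:9]`. The step drawn here, read from left to right, is an addition of a carboxylic acid to a carbodiimide over a ring of six, giving the O-acylisourea. On the left, C5 is the central carbon of the carbodiimide, doubly bonded to N6 and to N10, and each of these two nitrogens carries a methylene group bearing a cyano group. The acid holds O2 as the carbonyl oxygen on C1 and O9 as the hydroxyl oxygen, and H9 is bonded to O9. On the right, C5 bears O2, N6 bears the former H9, and O9 has become the carbonyl oxygen on C1. H9 therefore passes from O9 to N6, and O2 binds to C5. In the drawing, C1-O9 rises to a double bond, O2-C1 drops to a single bond, and N6-C5 drops to a single bond. The two oxygens of the acid exchange their roles, and C5 ends with three neighbours: O2, N6 and N10.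

The path can now be followed from the reactant end. The level here is B3LYP-D3(BJ)/def2-SVP in the gas phase and the kind of energy electronic energy, save where another is named; a barrier is measured from the complex of the two partners. The bond orders are of Wiberg's kind, in the IAO basis and the charges are IAO charges. H9 and the pair C5 and O2 are the atoms to look at: in the calculation, 1% of the way along the stretch of the path in which the bonds change the electronic energy at B3LYP-D3(BJ)/def2-SVP in the gas phase lies 7.0 kcal/mol above the complex of the two partners; N6-H9 measures 1.73 Å (bond order 0.14), C5-O2 measures 2.37 Å (0.06), O9-H9 measures 1.00 Å (0.71). Where does the transition state lie? The transition state lies at 51% of the stretch of the path in which the bonds change. How high does it stand? The calculation finds a 14.8 kcal/mol barrier above the complex of the two partners, in electronic energy at B3LYP-D3(BJ)/def2-SVP in the gas phase. Beside it comes a 17.0 kcal/mol barrier above the complex of the two partners, in electronic energy at ωB97M-V/def2-TZVP//B3LYP-D3(BJ)/def2-SVP in the gas phase. How far have the three forming and breaking bonds come at that point? At the transition state the three forming and breaking bonds stand, on average, at 36% of their change in bond order; under 40% counts as early and over 60% as late, so it is early; the per cent of the stretch measures something else, the place on the way. Do N6-H9 and O9-H9 change together or one after the other? Along the path N6-H9 and O9-H9 change together. And how do these two compare at the transition state? At the transition state, N6-H9 and O9-H9 are about equally far along. The path has a single stage. Where on the stretch does each of the three bonds reach the midpoint of its change? N6-H9 is half changed at 55% of the stretch of the path in which the bonds change, C5-O2 is half changed at 56% of that stretch and O9-H9 is half changed at 55% of that stretch. Beyond the transition state the bonds to look at are again N6-H9, C5-O2 and O9-H9: 96% of the way along the stretch of the path in which the bonds change the electronic energy at B3LYP-D3(BJ)/def2-SVP in the gas phase lies 8.0 kcal/mol below the complex of the two partners; N6-H9 measures 1.02 Å (bond order 0.80), C5-O2 measures 1.43 Å (0.91), O9-H9 measures 1.69 Å (0.09). From the point at 96% of that stretch the energy has 4.9 kcal/mol yet to fall to the minimum at the product end of the path. The calculation gives a reaction energy of -12.9 kcal/mol between the minima at the two ends of the path, in electronic energy at B3LYP-D3(BJ)/def2-SVP in the gas phase.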